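`COC[CH2:5]/[CH:1]=[CH:8]\[CH:6]=[CH:4]/[CH:9]=[CH2:2]>>COC/[CH:5]=[CH:1]/[CH:8]=[CH:6]\[CH:4]=[CH:9]/[CH3:2]`

`Fc1ccc([CH2:5]/[CH:1]=[CH:8]\[CH:6]=[CH:4]/[CH:9]=[CH2:2])cc1>>Fc1ccc(/[CH:5]=[CH:1]/[CH:8]=[CH:6]\[CH:4]=[CH:9]/[CH3:2])cc1`

Taken from left to right as drawn, the one reaction is a [1,7]-sigmatropic hydrogen shift and so is the other.

The methoxymethyl member and the 4-fluorophenyl member share one reacting framework: an open chain of seven carbon atoms, in the order C5, C1, C8, C6, C4, C9, C2, with the former H5 as the hydrogen that changes its partner between the two sides. On the left-hand side of each reaction, C5 is a saturated carbon carrying H5, and the chain continues through three double bonds, C1-C8, C6-C4 and C9-C2, to a methylene end at C2. On the right-hand side, C2 is a methyl end and C5 is a carbon of a double bond. The new bond is H5-C2, and H5-C5 is lost. C5-C1, C8-C6 and C4-C9 each rise to a double bond, while C1-C8, C6-C4 and C9-C2 each drop to a single bond. The one group changed is the substituent on C5: a methoxymethyl group in the methoxymethyl member, joined through its methylene carbon, and a 4-fluorophenyl group in the 4-fluorophenyl member, joined through a ring carbon. On both sides this group sits directly on C5, an atom whose bonds change, at the opposite end of the chain from C2.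

Neither kind of energy has structures of its own: structures and harmonic frequencies are those of B3LYP-D3(BJ)/def2-SVP; for both members the reaction energy is taken between the reactant and the product, each at its lowest located minimum, right-hand side less left-hand side; what is compared throughout is the reaction energy at B3LYP-D3(BJ)/def2-SVP in the gas phase; two reaction energies within 1.0 kcal/mol of each other are too close to call; otherwise the more negative one is named as the lower; each free energy is that of ideal gases at 1 atm and 298.15 K.

The methoxymethyl member has a reaction energy of -3.8 kcal/mol in electronic energy, the 4-fluorophenyl member one of -7.8 kcal/mol; the difference comes to 4.0 kcal/mol, and the lower value belongs to the 4-fluorophenyl member.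

In free energy the methoxymethyl member shows a reaction energy of -3.9 kcal/mol, the 4-fluorophenyl member one of -7.5 kcal/mol: a difference of 3.6 kcal/mol, and the 4-fluorophenyl member lies lower.

On paper, the 4-fluorophenyl member's reaction forwards and the methoxymethyl member's backwards add up to an exchange, whose energy is the 4-fluorophenyl member's reaction energy less the methoxymethyl member's.

The step from electronic energy to free energy changes the reaction energy of the methoxymethyl member by -0.1 kcal/mol and that of the 4-fluorophenyl member by +0.3 kcal/mol; the difference was -4.0 kcal/mol and becomes -3.6 kcal/mol: a change of 0.4 kcal/mol.

From 63 reactions of this class 140 pairs were formed and counted: 0.5 kcal/mol is the median size of a difference's change, 0.3 kcal/mol that of a reaction energy's shift; in eight pairs out of ten the change is 0.8 kcal/mol or less; a lower member can be named in electronic energy in 90 pairs: in free energy the same member is lower in 80, the other in none, and the call is too close in 10; this pair was itself counted.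

For one more pair from the class, carry the difference in electronic energy over unchanged; eight times out of ten the difference in free energy lies within 0.8 kcal/mol of that; the lower member stays the lower in 80 of 90 pairs that can be ranked; in this class one reaction energy alone shifts no more than a difference changes: 0.3 kcal/mol against 0.5 kcal/mol in the median; agreement between the two settings is counted; the accuracy of the harmonic treatment is a separate matter.

Held against that rule, this pair's difference changes by 0.4 kcal/mol, within the rule's 0.8 kcal/mol; the 4-fluorophenyl member stays the lower member, in electronic energy and in free energy.

How often such an estimate holds was counted on some computed cases of the class; for further cases it may hold less often.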